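I start with the drawing: `c1ccc(C/[C:6](=[O+:1]/[O-:3])[CH2:2]c2ccccn2)nc1>>c1ccc(C/[C:6]([O:1][OH:3])=[CH:2]\c2ccccn2)nc1`. On the left, C6 carries O1, and O1 carries the end oxygen O3. The formal charges sit on that pair: plus on O1, minus on O3. C2 stands next to C6 and bears a pyridyl ring and the hydrogen H2. C6 also bears a second pyridylmethyl group. On the right, the former H2 sits on O3.

As drawn, from left to right, this step is a 1,4-shift of a hydrogen from the syn alkyl group of a carbonyl oxide to its end oxygen.

I commit to the bond changes. H2-O3 forms and H2-C2 breaks. C2-C6 rises to a double bond and C6-O1 drops to a single bond.

The forecaster reasoned that the hydrogen on C2 was of the benzylic type. It reasoned that the pyridyl ring would conjugate with the growing pi system and lower the barrier. The forecaster expected a barrier somewhat below that of a simple alkyl carbonyl oxide. It thought the carbonyl oxide a high-energy species. The forecaster expected a clearly downhill step from conversion to a hydroperoxide with a true double bond. Conjugation of the new double bond with the pyridine ring should add to that.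

Now I need an energy scale. Energies are given in electronic energy at ωB97M-V/def2-TZVP//B3LYP-D3(BJ)/def2-SVP in the gas phase, unless something else is named, and a barrier is counted from the reactant at its lowest located minimum.

How high is the saddle point? The calculation arrives at a 15.9 kcal/mol barrier in electronic energy above the reactant at its lowest located minimum at ωB97M-V/def2-TZVP//B3LYP-D3(BJ)/def2-SVP in the gas phase. The blind forecast of 15.0 kcal/mol for the barrier in electronic energy above the reactant at its lowest located minimum at ωB97M-V/def2-TZVP//B3LYP-D3(BJ)/def2-SVP in the gas phase was 0.9 kcal/mol too low, which counts as a hit.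

I keep the geometries and vary the method. The barrier in electronic energy above the reactant at its lowest located minimum in the gas phase, always with the saddle point and the minima on both sides as optimised at B3LYP-D3(BJ)/def2-SVP, comes to 15.4 kcal/mol at B3LYP-D3(BJ)/def2-SVP, 17.8 kcal/mol at B3LYP-D3(BJ)/6-31G(d), 13.7 kcal/mol at PBE0-D3(BJ)/def2-SVP, 15.8 kcal/mol at ωB97X-D/def2-SVP and 15.9 kcal/mol at ωB97M-V/def2-TZVP.

Now I measure against the level of the geometry itself, beginning with a new basis set. In electronic energy in the gas phase, the change from B3LYP-D3(BJ)/def2-SVP to B3LYP-D3(BJ)/6-31G(d)//B3LYP-D3(BJ)/def2-SVP raises the barrier, counted from the reactant at its lowest located minimum, by 2.4 kcal/mol.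

I change the functional next. In electronic energy in the gas phase, the change from B3LYP-D3(BJ)/def2-SVP to PBE0-D3(BJ)/def2-SVP//B3LYP-D3(BJ)/def2-SVP lowers the barrier, counted from the reactant at its lowest located minimum, by 1.7 kcal/mol.

One more functional remains on that basis set. In electronic energy in the gas phase, the change from B3LYP-D3(BJ)/def2-SVP to ωB97X-D/def2-SVP//B3LYP-D3(BJ)/def2-SVP moves the barrier, counted from the reactant at its lowest located minimum, by 0.4 kcal/mol, which counts as about the same.

I add a continuum around the molecule. Going from the gas phase to a conductor-like polarizable continuum model of acetonitrile at B3LYP-D3(BJ)/def2-SVP, in electronic energy, raises the barrier, counted from the reactant at its lowest located minimum, by 1.8 kcal/mol.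

I stay with that solvent and swap the model. Going from the gas phase to the SMD (solvation model based on density) continuum model of acetonitrile at B3LYP-D3(BJ)/def2-SVP, in electronic energy, raises the barrier, counted from the reactant at its lowest located minimum, by 1.1 kcal/mol.

Then I take the other solvent. Going from the gas phase to a conductor-like polarizable continuum model of toluene at B3LYP-D3(BJ)/def2-SVP, in electronic energy, moves the barrier, counted from the reactant at its lowest located minimum, by 0.9 kcal/mol, which counts as about the same.

I swap the model once more. Going from the gas phase to the SMD (solvation model based on density) continuum model of toluene at B3LYP-D3(BJ)/def2-SVP, in electronic energy, moves the barrier, counted from the reactant at its lowest located minimum, by 0.6 kcal/mol, which counts as about the same.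

Where does the step lead? The step has a reaction energy in electronic energy between the minima at the two ends of the path at ωB97M-V/def2-TZVP//B3LYP-D3(BJ)/def2-SVP in the gas phase that comes to -18.7 kcal/mol. The same path carries a reaction energy in electronic energy between the minima at the two ends of the path at B3LYP-D3(BJ)/def2-SVP in the gas phase that comes to -18.8 kcal/mol. I also note a reaction energy in electronic energy between the separate, relaxed molecules of the two sides at ωB97M-V/def2-TZVP//B3LYP-D3(BJ)/def2-SVP in the gas phase that comes to -23.0 kcal/mol. The blind forecast of -22.0 kcal/mol for the reaction energy in electronic energy between the separate, relaxed molecules of the two sides at ωB97M-V/def2-TZVP//B3LYP-D3(BJ)/def2-SVP in the gas phase was 1.0 kcal/mol too high, which counts as a hit.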